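`C/[C:1](=[CH:6]/[C:4](c1ccco1)=[O:8])[O:5][CH:7]=O>>C[C:1](/[CH:6]=[C:4](/c1ccco1)[O:8][CH:7]=O)=[O:5]`

`COC[C:4](=[O:8])/[CH:6]=[C:1](/C)[O:5][CH:7]=O>>COC/[C:4]([O:8][CH:7]=O)=[CH:6]/[C:1](C)=[O:5]`

The pair shown is made of two reactions of a single class: each time, from left to right as drawn, a 1,5-shift of an acyl group between the two oxygens of an enol ester of a 1,3-dicarbonyl compound.

Both reactions share one reacting chain of O5, C1, C6, C4 and O8, with a methyl group on C1 and a formyl group on one of the two end oxygens. On the left-hand side of the 2-furyl member and of the methoxymethyl member stands an enol formate: O5 carries the formyl carbon C7, C1 and C6 are joined by a double bond, and C4 is a ketone carbon doubly bonded to O8. On the right-hand side of each stands an isomeric enol formate, with the formyl group on O8 and C1 as the ketone carbon. The new bond is O8-C7, and O5-C7 breaks. C1-O5 rises to a double bond, and so does C4-C6; O8-C4 drops to a single bond, and so does C6-C1. The changed group is the substituent on C4: a furan ring joined through the ring carbon next to its oxygen in the 2-furyl member, a methoxymethyl group joined through its methylene carbon in the methoxymethyl member. On both sides this group stands directly on C4, an atom whose bonds change: on a ketone carbon on the left-hand side, on the carbon bearing O8 and doubly bonded to C6 on the right-hand side.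

A reaction energy is, for both members, the difference between the reactant and the product, each at its lowest located minimum, left-hand side subtracted from right-hand side; reactants and products keep the structures optimised at B3LYP-D3(BJ)/def2-SVP, where their harmonic frequencies are computed as well; neither the level nor the medium changes: each number is a reaction energy at B3LYP-D3(BJ)/def2-SVP in the gas phase; reaction energies are ranked with their signs, the more negative being the lower, and not ranked at 1.0 kcal/mol or less apart; in the free energies the temperature is 298.15 K and each molecule is an ideal gas at 1 atm. The 2-furyl member has a reaction energy of 0.2 kcal/mol in electronic energy, the methoxymethyl member one of 0.8 kcal/mol, 0.6 kcal/mol from each other: no lower member is named. In free energy, -0.1 kcal/mol is computed as the reaction energy of the 2-furyl member, 1.0 kcal/mol as that of the methoxymethyl member: the 2-furyl member is lower in reaction energy by 1.1 kcal/mol. The difference, the methoxymethyl member's reaction energy less the 2-furyl member's, is what a formal exchange would cost or give: the methoxymethyl member's reaction forwards together with the 2-furyl member's backwards. From electronic energy to free energy, -0.3 kcal/mol is the shift of the 2-furyl member's reaction energy and +0.2 kcal/mol that of the methoxymethyl member's; the difference was +0.6 kcal/mol and becomes +1.1 kcal/mol: a change of 0.5 kcal/mol. The count for this class covers 294 pairs built from 224 reactions: one reaction energy shifts by 0.4 kcal/mol and a pair's difference by 0.4 kcal/mol (median sizes); in eight pairs out of ten the difference changes by 0.8 kcal/mol at most; a lower member is named in electronic energy in 76 pairs; in free energy that member stays lower in 54, gives way in none, and the call is too close in 22; the pairs counted for the class include this pair. For one more pair from the class, no correction is applied: the difference in electronic energy is taken over in free energy, and eight times out of ten that misses by 0.8 kcal/mol or less; the lower member stays the lower in 54 of 76 pairs that can be ranked; here the difference is no steadier than a single reaction energy, whose median shift is 0.4 kcal/mol against 0.4 kcal/mol; what is measured is the change of the kind of energy, not the error of the harmonic treatment. For this pair the rule is off by 0.5 kcal/mol, a miss within the 0.8 kcal/mol that covers eight pairs in ten; no ranking can be given in electronic energy; in free energy the 2-furyl member is the lower.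

How often such an estimate holds was counted on some computed cases of the class; for further cases it may hold less often.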